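`C[C:4]1=[C:7](Oc2ccccc2)[CH2:8]O[CH2:5]1>>C[c:4]1[c:7](Oc2ccccc2)[cH:8]o[cH:5]1.[H][H]`

`C[C:4]1=[C:7](c2ccccn2)[CH2:8]O[CH2:5]1>>C[c:4]1[c:7](-c2ccccn2)[cH:8]o[cH:5]1.[H][H]`

The pair shown is made of two reactions of a single class: from left to right as drawn, a loss of dihydrogen from a five-membered ring (a 1,4-elimination across the ring) each time.

The phenoxy member and the 2-pyridyl member share one ring on the left-hand side: five atoms, namely C4, C7, C8, C5 and an oxygen bonded to C8 and C5, with a methyl group on C4. That single molecule has two hydrogens on each of C8 and C5 and a double bond between C7 and C4. The right-hand side holds two molecules: dihydrogen and a furan. The new bond is H8-H5, and H8-C8 and C5-H5 are gone. C7-C4 drops to a single bond, while C8-C7 and C4-C5 are single on the left and each rises to a double bond in the ring as drawn on the right.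

The one group that is changed stands on C7 on both sides. The phenoxy member has a phenoxy group there, bonded through its oxygen; the 2-pyridyl member has a 2-pyridyl group, bonded through the ring carbon next to the pyridine nitrogen. C7 is an atom of both C7-C4 and C8-C7. It is next to C8, the carbon of H8-C8, and C4 separates it from C5, the carbon of C5-H5.

The reaction energies compared come from the single level B3LYP-D3(BJ)/def2-SVP, for the gas phase; lower means more negative or less positive, and a lower member is named only where the two differ by more than 1.0 kcal/mol; the four numbers rest on the structures optimised at B3LYP-D3(BJ)/def2-SVP, on which the harmonic frequencies are computed at the same level; both reaction energies are defined alike: the difference between the separate, relaxed molecules of the two sides, with the left-hand side subtracted; the conditions behind a free energy are an ideal gas at 1 atm for each molecule, and 298.15 K; one molecule ends as two in both reactions: translation and rotation are gained at the cost of vibration, a gain of entropy that the free energy counts and the electronic energy does not.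

Taken in electronic energy, the reaction energy is 15.5 kcal/mol in the phenoxy member's case and 14.8 kcal/mol in the 2-pyridyl member's; the two differ by 0.7 kcal/mol: too close to call.

The reaction energies in free energy are 1.5 kcal/mol (the phenoxy member) and -0.5 kcal/mol (the 2-pyridyl member); the difference comes to 2.0 kcal/mol, and the lower value belongs to the 2-pyridyl member.

On paper, the 2-pyridyl member's reaction forwards and the phenoxy member's backwards add up to an exchange, whose energy is the 2-pyridyl member's reaction energy less the phenoxy member's.

On going from electronic energy to free energy the reaction energy of the phenoxy member shifts by -14.0 kcal/mol, the one of the 2-pyridyl member by -15.3 kcal/mol; that takes the difference from -0.7 kcal/mol to -2.0 kcal/mol: a change of 1.3 kcal/mol.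

Within the class (213 counted pairs from 178 reactions), signs aside, the median is 14.7 kcal/mol for a reaction energy's shift and 0.2 kcal/mol for a difference's change, and 0.4 kcal/mol bounds the change in eight pairs out of ten; 88 pairs can be ranked in electronic energy, and in free energy the ranking is unchanged in 74, reversed in none and lost, as too close, in 14; this pair was itself counted.

If the pair is a new one of this class, the difference in electronic energy is kept as the estimate in free energy, with 0.4 kcal/mol either way covering eight cases out of ten; the lower member stays the lower in 74 of 88 pairs that can be ranked; for a single reaction energy the median shift is 14.7 kcal/mol, two times the difference's 0.2 kcal/mol or more; whether the harmonic treatment is right in itself, these counts do not say.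

The rule, applied to this pair, misses by 1.3 kcal/mol, outside the 0.4 kcal/mol allowed; in electronic energy no lower member can be named, while in free energy the 2-pyridyl member lies lower.

How often such an estimate holds was counted on some computed cases of the class; for further cases it may hold less often.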